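Notes for myself on one step, read off the drawing. At the reactant end of the path the atoms stand as drawn on the left of this reaction: `CC1=N[C@H](C)[N@@+:5]2(C)[CH-:1][C@@H:8]12>>CC1=NC(C)[N:5](C)[CH:1]=[CH:8]1`.

Left side. N5 carries the positive formal charge and has four bonds: to a methyl group, to the saturated ring carbon that bears the other ring methyl group's neighbour nitrogen, to C1 and to C8. C1 carries the negative formal charge and one hydrogen. C8 has one hydrogen and is bonded to N5, to C1 and to the ring carbon that bears a methyl group and the double bond to nitrogen. So N5, C1 and C8 make a three-membered ring. N5 and C8 also belong to a five-membered ring, which means the two rings share the edge N5-C8.

Right side. Both formal charges are gone. N5 has three bonds, C1 and C8 are joined by a double bond, and the ring has six atoms. Reading across, N5-C8 breaks and C1-C8 rises to a double bond. The shared edge is the bond that goes, so the two rings become one. At the transition state the reacting atoms form a ring of three atoms.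

What is open? How high is the barrier? Where along the path does the transition state lie? At what point has N5-C8 come to the midpoint of its change? In how many stages do the bonds change? And what is the energy of the whole step?

Conventions for these notes: barriers are counted from the minimum at the reactant end of the path; unless something else is named they are given in electronic energy, in the gas phase, at B3LYP-D3(BJ)/def2-SVP. Also, bond orders are Wiberg bond orders in the IAO basis.

Now the path. The bond to watch is the shared edge, N5-C8. Its length and bond order come with the energy: at 3% of the stretch of the path in which the bonds change the electronic energy at B3LYP-D3(BJ)/def2-SVP in the gas phase is 3.7 kcal/mol above the minimum at the reactant end of the path, with N5-C8 at 1.56 Å (bond order 0.84).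

Next, look at the top of the climb. The calculation gives a 15.9 kcal/mol barrier in electronic energy above the minimum at the reactant end of the path at B3LYP-D3(BJ)/def2-SVP in the gas phase, beside a 20.4 kcal/mol barrier in electronic energy above the minimum at the reactant end of the path at ωB97M-V/def2-TZVP//B3LYP-D3(BJ)/def2-SVP in the gas phase.

And where is that top? In the calculation, the transition state comes at 54% of the stretch of the path in which the bonds change. On the character of the saddle point, judged by how far the bond changes have come, the transition state is central.

Back to the shared edge itself: N5-C8 reaches half of its change at 58% of the stretch of the path in which the bonds change. As for the count of stages, along the path the bonds change in one stage.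

Past the saddle point, the thing to look at is the shared edge again. Its length and bond order there: at 92% of the stretch of the path in which the bonds change the electronic energy at B3LYP-D3(BJ)/def2-SVP in the gas phase is 5.6 kcal/mol above the minimum at the reactant end of the path, with N5-C8 at 1.98 Å (bond order 0.21). At 92% of that stretch the path is not yet at its end: the energy there lies 77.8 kcal/mol above the minimum at the product end of the path. The step has a -72.2 kcal/mol reaction energy in electronic energy between the minima at the two ends of the path at B3LYP-D3(BJ)/def2-SVP in the gas phase. With the geometries unchanged, a better level, ωB97M-V/def2-TZVP, gives this step a reaction energy of -65.0 kcal/mol.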